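`N/C(=N\[H])c1ccc2[nH]c(nc2c1)-c1cc(C)[cH:8][c:7](-[c:1]2[cH:5]c(cc[c:2]2[OH:6])CNC(=O)N)[c:3]1[OH:4]`

The moving part is the bond C7-C1 in `N/C(=N\[H])c1ccc2[nH]c(nc2c1)-c1cc(C)[cH:8][c:7](-[c:1]2[cH:5]c(cc[c:2]2[OH:6])CNC(=O)N)[c:3]1[OH:4]`. This single bond links a pair of benzene rings, and each ring carries a side arm of its own. The step is the passage of two joined aromatic rings through a common plane. The ring of C7 bears a methyl group on the atom next to C8 and a benzimidazole on the atom next to C3. That benzimidazole holds one ring nitrogen with a hydrogen and one without, and its benzene portion carries an amidine group. The ring of C1 bears a methylene group on the atom next to C5, and this methylene leads through a nitrogen to a urea carbonyl. Both energies and geometries are those of the neural network potential OrbMol v2. Around C7-C1, C8 bears a hydrogen, C3 bears a hydroxy group, C5 bears a hydrogen and C2 bears a hydroxy group. The methyl group, the benzimidazole and the urea arm all stand one atom out from these positions, at the outer edge of the turning region.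

The drawing leaves several matters open. How far do the ring planes stand from one another in each minimum? Which atoms meet when the rings pass through the common plane, and how near do they come? Does the linking bond stretch on the way, and does the angle at C7 open? What is the barrier, and do the two ends lie level? The potential imitates ωB97M-V in def2-TZVPD. The three points of the path answer these in turn, shape first and energies after. The twist of one ring against the other reads 0° at the transition state, against about 55° in the form it leaves and about 55° in the form it reaches. The dihedral angle C3-C7-C1-C2 is 180° in the transition state. At the saddle point C3 faces C5 and C8 faces C2. A second flat form, C3 beside C2, was left out. Each pairing sets a hydroxy oxygen opposite a ring hydrogen. At the transition state, where C3 meets C5, O4···H5 is down to 1.92 Å. At the saddle point, where C8 meets C2, H8···O6 is down to 1.94 Å. The framework around the turning bond gives the remaining readings. C7-C1 passes from 1.49 Å in the form it leaves to 1.51 Å in the transition state and to 1.49 Å in the form it reaches. The angle C8-C7-C1 keeps the value 121° from start to end. The measure is gas-phase electronic energy, from the starting minimum, unless said otherwise. The path crosses a saddle point 8.6 kcal/mol above the start in electronic energy, and the same passage has a barrier of 9.3 kcal/mol in free energy at 298 K, low modes after Grimme. The path started from one starting conformer. The end lies at 0.5 kcal/mol in electronic energy against the start, which counts as level. The free energy of the step at 298 K comes to 0.4 kcal/mol.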